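Two bonds have to break in `c1cncc([C:5]2=[CH:9][C:2](=[O:1])[C:10](=[O:6])[O:8]2)c1>>c1cncc([C:5]([CH:9]=[C:2]=[O:1])=[O:8])c1.[C-:10]#[O+:6]`: O8-C10 and C10-C2. No bond is drawn between atoms that start apart. The five-membered ring of the reactant holds C5, C9, C2, C10 and O8, with the pyridine ring on C5, the carbonyl oxygen O1 on C2 and the carbonyl oxygen O6 on C10.

The step drawn here, read from left to right, is a loss of carbon monoxide from a furan-2,3-dione to an alpha-oxoketene.

What becomes of the remaining atoms once those two bonds are gone? C10 is the one ring atom that stands in both breaking bonds, and it leaves with O6 as carbon monoxide, with C10-O6 rising to a triple bond. O8 stays on C5, and O8-C5 rises to a double bond. C9-C5 drops to a single bond. C2-C9 rises to a double bond, so C2 ends up as the central carbon of a ketene unit, between C9 and O1. The pyridine ring stays on C5, which now belongs to a ketone group, and the open chain runs from C5 through C9 and C2 to O1.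

How high does the saddle point between these two sides lie, and how far does that number differ from level to level? The saddle point and the minima on both sides were optimised at B3LYP-D3(BJ)/def2-SVP. Every other level in this account is a single point on those structures. The level is B3LYP-D3(BJ)/def2-SVP in the gas phase and the energies are given in electronic energy, unless something else is named; a barrier is counted from the reactant at its lowest located minimum.

What does leaving the level of the optimisation do to the barrier? Take PBE0-D3(BJ)/def2-TZVP to begin with. Set against B3LYP-D3(BJ)/def2-SVP, PBE0-D3(BJ)/def2-TZVP//B3LYP-D3(BJ)/def2-SVP raises the barrier, counted from the reactant at its lowest located minimum, by 3.9 kcal/mol, both in electronic energy in the gas phase. The next single point to ask about is ωB97M-V/def2-TZVP. Set against B3LYP-D3(BJ)/def2-SVP, ωB97M-V/def2-TZVP//B3LYP-D3(BJ)/def2-SVP moves the barrier, counted from the reactant at its lowest located minimum, by 0.3 kcal/mol, which counts as about the same, both in electronic energy in the gas phase.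

Which barrier, then, belongs to each level? In the calculation, the barrier in electronic energy above the reactant at its lowest located minimum in the gas phase, always with the saddle point and the minima on both sides as optimised at B3LYP-D3(BJ)/def2-SVP, comes to 27.8 kcal/mol at B3LYP-D3(BJ)/def2-SVP, 26.8 kcal/mol at B3LYP-D3(BJ)/6-31G(d), 31.7 kcal/mol at PBE0-D3(BJ)/def2-TZVP and 27.5 kcal/mol at ωB97M-V/def2-TZVP.

One question remains: how far apart in energy do the furan-2,3-dione on one side and the alpha-oxoketene with carbon monoxide on the other lie? The calculation finds a reaction energy of 21.4 kcal/mol in electronic energy between the separate, relaxed molecules of the two sides at B3LYP-D3(BJ)/def2-SVP in the gas phase. Next stands a reaction energy of 21.7 kcal/mol in electronic energy between the separate, relaxed molecules of the two sides at B3LYP-D3(BJ)/6-31G(d)//B3LYP-D3(BJ)/def2-SVP in the gas phase. The third value is a reaction energy of 24.3 kcal/mol in electronic energy between the separate, relaxed molecules of the two sides at PBE0-D3(BJ)/def2-TZVP//B3LYP-D3(BJ)/def2-SVP in the gas phase. The remaining value is a reaction energy of 13.4 kcal/mol in electronic energy between the separate, relaxed molecules of the two sides at ωB97M-V/def2-TZVP//B3LYP-D3(BJ)/def2-SVP in the gas phase.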